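What can the structures settle alone? The step as drawn is `C[BH-:7](C)[N+:3](c1ccccc1F)=[CH2:9]>>C[B:7](C)[N:3](c1ccccc1F)[CH3:9]`. On the left, B7 carries two methyl groups and H7, and it bears a formal negative charge. N3 bears a formal positive charge; it is bonded to B7, doubly bonded to the methylene end C9, and attached to an aryl ring with a fluorine on the neighbouring ring carbon. On the right, the former H7 stands on C9, which is now a methyl group on N3, and the formal charges are gone. H7-C9 forms, B7-H7 breaks, and C9-N3 drops to a single bond.

As drawn, from left to right, this step is a hydride shift from boron to carbon in the Lewis adduct of a borane and an imine. The step starts from the Lewis adduct of the borane and the imine, and the B-N bond stays; the saddle point and the path are computed here for that adduct alone, in the gas phase.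

How high is the saddle point between these two ends? And when someone quotes one figure for it, what has to be known about that figure: which kind of energy, and which level?

A number needs its terms stated: energies are given in electronic energy at ωB97M-V/def2-TZVP//B3LYP-D3(BJ)/def2-SVP in the gas phase and a barrier is counted from the reactant at its lowest located minimum, unless something else is named. On those terms the step faces a barrier that comes to 24.6 kcal/mol in electronic energy above the reactant at its lowest located minimum at ωB97M-V/def2-TZVP//B3LYP-D3(BJ)/def2-SVP in the gas phase.

That figure counts a motionless molecule, so what happens once the vibrations enter? With their zero-point energy, the calculation arrives at a barrier that comes to 23.3 kcal/mol in electronic energy with zero-point energy above the reactant at its lowest located minimum at ωB97M-V/def2-TZVP//B3LYP-D3(BJ)/def2-SVP in the gas phase. Enthalpy brings a barrier that comes to 23.2 kcal/mol in enthalpy above the reactant at its lowest located minimum at ωB97M-V/def2-TZVP//B3LYP-D3(BJ)/def2-SVP in the gas phase. The next kind is free energy, which comes out as a barrier that comes to 23.2 kcal/mol in free energy (harmonic, 1 atm) above the reactant at its lowest located minimum at ωB97M-V/def2-TZVP//B3LYP-D3(BJ)/def2-SVP in the gas phase. Set beside the bare electronic energy, the barrier, counted from the reactant at its lowest located minimum, falls by 1.4 kcal/mol when free energy (harmonic, 1 atm) takes the place of electronic energy at B3LYP-D3(BJ)/def2-SVP in the gas phase.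

A sceptic asks next how the soft vibrations were handled. The treatment of low modes after Grimme gives each vibration an entropy between that of a harmonic oscillator and that of a free rotor, the softer the vibration the closer to the rotor, while zero-point energy and enthalpy stay harmonic. Treated this way, the step has a barrier that comes to 23.2 kcal/mol in free energy (low modes after Grimme, 1 atm) above the reactant at its lowest located minimum at ωB97M-V/def2-TZVP//B3LYP-D3(BJ)/def2-SVP in the gas phase. And the standard state? Changing it leaves us with a barrier that comes to 23.2 kcal/mol in free energy (low modes after Grimme, 1 M) above the reactant at its lowest located minimum at ωB97M-V/def2-TZVP//B3LYP-D3(BJ)/def2-SVP in the gas phase.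

What remains to check is the method behind the electronic energy. Level after level on the same structures (the saddle point and the minima on both sides, from B3LYP-D3(BJ)/def2-SVP), the barrier in electronic energy above the reactant at its lowest located minimum in the gas phase reads 24.1 kcal/mol at B3LYP-D3(BJ)/def2-SVP, 25.0 kcal/mol at B3LYP-D3(BJ)/def2-TZVP, 25.1 kcal/mol at M06-2X/def2-TZVP, 22.9 kcal/mol at PBE0-D3(BJ)/def2-SVP and 24.6 kcal/mol at ωB97M-V/def2-TZVP. Set against the level of the geometries, from B3LYP-D3(BJ)/def2-SVP to B3LYP-D3(BJ)/def2-TZVP//B3LYP-D3(BJ)/def2-SVP the barrier, counted from the reactant at its lowest located minimum, moves by 0.9 kcal/mol: the two values count as about the same; both barriers are in electronic energy in the gas phase. Next, from B3LYP-D3(BJ)/def2-SVP to M06-2X/def2-TZVP//B3LYP-D3(BJ)/def2-SVP the barrier, counted from the reactant at its lowest located minimum, moves by 1.0 kcal/mol: the two values count as about the same; both barriers are in electronic energy in the gas phase. Last, from B3LYP-D3(BJ)/def2-SVP to PBE0-D3(BJ)/def2-SVP//B3LYP-D3(BJ)/def2-SVP the barrier, counted from the reactant at its lowest located minimum, falls by 1.2 kcal/mol; both barriers are in electronic energy in the gas phase.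

Where does the step lead? The path shows a -40.3 kcal/mol reaction energy in electronic energy between the minima at the two ends of the path at B3LYP-D3(BJ)/def2-SVP in the gas phase. The step has a -40.5 kcal/mol reaction energy in electronic energy between the minima at the two ends of the path at ωB97M-V/def2-TZVP//B3LYP-D3(BJ)/def2-SVP in the gas phase.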